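The ring to watch has five atoms, and the reaction as drawn shows where it comes from: `COC(=O)C[N:3]=[N+:5]=[N-:7].C[C:1](C)=[CH2:4]>>COC(=O)C[N:3]1[N:5]=[N:7][CH2:4][C:1]1(C)C`. That drawing is the methyl member. On one side stands the azide `COC(=O)C[N:3]=[N+:5]=[N-:7]`, with N3, N5 and N7 in a row and a methylene carrying the ester group on N3. On the other side stands the alkene `C[C:1](C)=[CH2:4]`, with its double bond between C1 and C4. N3, N5, N7, C4 and C1 are the five atoms of the ring at the transition state. Two bonds form: N3-C1 forms, and N7-C4 forms. In the same step C1-C4 drops to a single bond, and N3-N5 drops to a single bond. The product `COC(=O)C[N:3]1[N:5]=[N:7][CH2:4][C:1]1(C)C` is a ring of five atoms, with the ester arm on N3, N5 and N7 joined by a double bond, and two groups on C1.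

All five members use this same azide and join up in this same way. All five alkenes have a bare methylene end at C4 and a methyl group on C1. One thing changes: the second group on C1. In the methyl member that group is a further methyl. The other four alkenes are `[CH2:4]=[C:1](C)OC` for the methoxy member, `[CH2:4]=[C:1](C)[N+](=O)[O-]` for the nitro member, `[CH2:4]=[C:1](C)C=O` for the formyl member and `[CH2:4]=[C:1](C)CO` for the hydroxymethyl member. Sorted by the atom that sits directly on C1, three members attach through carbon: methyl, formyl and hydroxymethyl. The methoxy member attaches through oxygen, and the nitro member through nitrogen. Among the three carbon cases, the formyl group has a carbon-oxygen double bond on the carbon next to C1, and the hydroxymethyl group has its oxygen on that carbon by a single bond. Every one of these groups sits on a reacting atom, C1, the carbon that takes up N3. C4, the carbon that takes up N7, carries hydrogens alone in all five.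

What I want to know is plain. How high is the climb in each member? And which other number moves along with it: the reaction energy, one of the two new distances, or how far the new bonds have come?

Energies come next, and unless the sentence names something else, read every energy as electronic energy at ωB97M-V/def2-TZVP on geometries from B3LYP-D3(BJ)/def2-SVP in the gas phase and every barrier as measured from the separated molecules. Two of the members come as a pair: the highest barriers in electronic energy above the separated molecules at ωB97M-V/def2-TZVP//B3LYP-D3(BJ)/def2-SVP in the gas phase in the series are about the same: 20.2 kcal/mol for the methyl member and 19.4 kcal/mol for the methoxy member. The nitro and formyl alkenes pair off as well: the barrier in electronic energy above the separated molecules at ωB97M-V/def2-TZVP//B3LYP-D3(BJ)/def2-SVP in the gas phase for the nitro member, 16.8 kcal/mol, and that for the formyl member, 16.0 kcal/mol, are about the same. That leaves the hydroxymethyl member, with a 15.0 kcal/mol barrier in electronic energy above the separated molecules at ωB97M-V/def2-TZVP//B3LYP-D3(BJ)/def2-SVP in the gas phase for the hydroxymethyl member. Over all five alkenes the calculation has a range of 5.2 kcal/mol between the lowest and the highest value of the barrier in electronic energy above the separated molecules at ωB97M-V/def2-TZVP//B3LYP-D3(BJ)/def2-SVP in the gas phase in the series.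

Now the other side of the arrow: how much energy separates the ring from the two starting molecules. Member by member, in rising order of the reaction energy in electronic energy between the separate, relaxed molecules of the two sides at ωB97M-V/def2-TZVP//B3LYP-D3(BJ)/def2-SVP in the gas phase: the hydroxymethyl member, -37.2 kcal/mol; the nitro member, -33.3 kcal/mol; the methoxy member, -32.2 kcal/mol; the methyl member, -30.7 kcal/mol; the formyl member, -29.0 kcal/mol.

Does the reaction energy go along with the barrier here?

Among the five members, in five of the seven pairs that differ in both, the lower barrier in electronic energy above the separated molecules at ωB97M-V/def2-TZVP//B3LYP-D3(BJ)/def2-SVP in the gas phase goes with the lower reaction energy between the separate, relaxed molecules of the two sides, in the other two with the higher: the two do not go one way together.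

Now the two new bonds at the transition state. The optimised structures have 2.21 Å for N3-C1 and 2.12 Å for N7-C4 at the transition state of the methyl member, 2.30 Å for N3-C1 and 2.05 Å for N7-C4 at the transition state of the methoxy member, and 2.14 Å for N3-C1 and 2.00 Å for N7-C4 at the transition state of the nitro member. For the remaining pair the calculation has 2.18 Å for N3-C1 and 2.03 Å for N7-C4 at the transition state of the formyl member, and 2.26 Å for N3-C1 and 2.10 Å for N7-C4 at the transition state of the hydroxymethyl member.

Does the N3-C1 distance at the transition state go along with the barrier?

Among the five members, in four of the six pairs that differ in both, the lower barrier in electronic energy above the separated molecules at ωB97M-V/def2-TZVP//B3LYP-D3(BJ)/def2-SVP in the gas phase goes with the shorter N3-C1 distance at the transition state, in the other two with the longer: the two do not go one way together; in one further pair the barrier differs though that distance does not.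

Does the N7-C4 distance at the transition state go along with the barrier?

Among the five members, in three of the five pairs that differ in both, the lower barrier in electronic energy above the separated molecules at ωB97M-V/def2-TZVP//B3LYP-D3(BJ)/def2-SVP in the gas phase goes with the shorter N7-C4 distance at the transition state, in the other two with the longer: the two do not go one way together; in two further pairs the barrier differs though that distance does not.

Next, bond orders. The bond orders are of Wiberg's kind, in the IAO basis, at B3LYP-D3(BJ)/def2-SVP. With these orders in hand, the transition state is early in all five members. How far has each new bond come in the methyl member, the plainest alkene of the five, with two identical groups on C1? N3-C1 has covered 30% of the way to its product bond order at the transition state of the methyl member, and N7-C4 has covered 38% of the way to its product bond order. The methoxy member, with oxygen attached to C1, deserves its own look. N3-C1 has covered 24% of the way to its product bond order at the transition state of the methoxy member, and N7-C4 has covered 43% of the way to its product bond order. Read side by side, at the transition state of the methoxy member, N7-C4 is further along than N3-C1.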